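Which bonds have to be made and broken? In `O=[N+]([O-])c1cccc([C:3]#[N+:7][O-:6])c1.FC(F)(F)[C:5]#[C:2]C(F)(F)F>>O=[N+]([O-])c1cccc(-[c:3]2[n:7][o:6][c:2](C(F)(F)F)[c:5]2C(F)(F)F)c1` two bonds form, C3-C5 and O6-C2, and no atom leaves either molecule. C3 carries the benzene ring with the nitro group, and O6 stands at the far end of the chain from C3 through N7. C2 and C5 are the alkyne carbons, each with a trifluoromethyl group. In the product, C3, N7, O6, C2 and C5 make up a five-membered ring, and C3-N7 and C5-C2, both triple as drawn in the reactants, are ring bonds there. As drawn, from left to right, this step is a 1,3-dipolar cycloaddition of a nitrile oxide to an alkyne.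

What has to be known before any energy can be weighed? The origin of the structures comes before everything else. The saddle point and the minima on both sides were optimised at B3LYP-D3(BJ)/def2-SVP, and each further level here is a single point on those geometries. At the saddle point the reacting atoms form a ring of five atoms. Has C3-C5 come as far there as O6-C2? And how high is the barrier, and how far does its value differ from level to level?

What follows is electronic energy at B3LYP-D3(BJ)/def2-SVP in the gas phase, with each barrier counted from the separated molecules, wherever nothing else is named. For the level of the geometries, the calculation has a barrier that comes to 5.4 kcal/mol above the separated molecules, in electronic energy at B3LYP-D3(BJ)/def2-SVP in the gas phase. The other end of the step is a matter of a -84.8 kcal/mol reaction energy between the separate, relaxed molecules of the two sides, in electronic energy at B3LYP-D3(BJ)/def2-SVP in the gas phase.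

A sceptic will not stop at one level. What does another level on the same basis set give? On those same geometries, the single points come out at a barrier that comes to 5.8 kcal/mol above the separated molecules, in electronic energy at PBE0-D3(BJ)/def2-SVP//B3LYP-D3(BJ)/def2-SVP in the gas phase. For the two ends of the step, the same single points give a -92.2 kcal/mol reaction energy between the separate, relaxed molecules of the two sides, in electronic energy at PBE0-D3(BJ)/def2-SVP//B3LYP-D3(BJ)/def2-SVP in the gas phase. How large is the shift? From B3LYP-D3(BJ)/def2-SVP to PBE0-D3(BJ)/def2-SVP//B3LYP-D3(BJ)/def2-SVP the barrier, counted from the separated molecules, moves by 0.4 kcal/mol: the two values count as about the same; both barriers are in electronic energy in the gas phase.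

And what of the two levels on the other basis set? One of them yields a barrier that comes to 12.3 kcal/mol above the separated molecules, in electronic energy at M06-2X/def2-TZVP//B3LYP-D3(BJ)/def2-SVP in the gas phase. Its figure for the ends of the step is a -83.8 kcal/mol reaction energy between the separate, relaxed molecules of the two sides, in electronic energy at M06-2X/def2-TZVP//B3LYP-D3(BJ)/def2-SVP in the gas phase. Measured against the level of the geometries, from B3LYP-D3(BJ)/def2-SVP to M06-2X/def2-TZVP//B3LYP-D3(BJ)/def2-SVP the barrier, counted from the separated molecules, rises by 6.9 kcal/mol; both barriers are in electronic energy in the gas phase.

One level remains to be checked. Here the single points yield a barrier that comes to 8.7 kcal/mol above the separated molecules, in electronic energy at ωB97M-V/def2-TZVP//B3LYP-D3(BJ)/def2-SVP in the gas phase. The ends of the step stand at a -88.9 kcal/mol reaction energy between the separate, relaxed molecules of the two sides, in electronic energy at ωB97M-V/def2-TZVP//B3LYP-D3(BJ)/def2-SVP in the gas phase. The last shift to ask for is this one: from B3LYP-D3(BJ)/def2-SVP to ωB97M-V/def2-TZVP//B3LYP-D3(BJ)/def2-SVP the barrier, counted from the separated molecules, rises by 3.3 kcal/mol; both barriers are in electronic energy in the gas phase.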